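`c1ccc(C[C@H:7]2[CH:4]=[CH:6][CH2:5]2)cc1>>c1ccc(C/[CH:7]=[CH:4]/[CH:6]=[CH2:5])cc1`

`c1cc([C@H:7]2[CH:4]=[CH:6][CH2:5]2)co1>>c1cc(/[CH:7]=[CH:4]/[CH:6]=[CH2:5])co1`

Each of the two reactions drawn here, read from left to right, is an electrocyclic ring opening of a cyclobutene.

The single change between the two structures is the group on C7. The benzyl member carries a methylene carbon that links C7 to a phenyl ring. The 3-furyl member carries a five-membered ring of four carbons and one oxygen, bonded to C7 through the ring carbon two bonds away from the oxygen. Each reactant is a cyclobutene, a four-membered carbon ring with one double bond. In both members, C7 is bonded to C4 and C5, C4 is double-bonded to C6, and C6 is bonded to C5; C5 is a methylene carbon, and C7, C4 and C6 each carry one hydrogen. The reaction is the same in both members: C7-C5 breaks and the ring opens, C7-C4 rises to a double bond, C6-C5 rises to a double bond, and C4-C6 drops to a single bond. The varied group thus sits directly on an atom that loses a bond. Each product is an open-chain conjugated diene: C5 is a methylene end, and C7, at the other end of the four-carbon chain, holds the benzyl group in the benzyl member's product and the 3-furyl group in the 3-furyl member's.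

No lower barrier is named where the two lie within 1.0 kcal/mol; every barrier below is an electronic energy in the gas phase; the zero of both barriers is the reactant at its lowest located minimum; both levels use one set of geometries, optimised at B3LYP-D3(BJ)/def2-SVP. The benzyl member's barrier stands at 34.4 kcal/mol and the 3-furyl member's at 27.7 kcal/mol at B3LYP/def2-SVP; the 3-furyl member's is the lower by 6.7 kcal/mol. At B3LYP-D3(BJ)/def2-SVP the calculation gives 33.4 kcal/mol for the benzyl member and 27.8 kcal/mol for the 3-furyl member: the 3-furyl member has the lower barrier, by 5.6 kcal/mol. The barriers move by -1.0 kcal/mol for the benzyl member and by +0.1 kcal/mol for the 3-furyl member between B3LYP/def2-SVP and B3LYP-D3(BJ)/def2-SVP; the gap, the 3-furyl member's barrier less the benzyl member's, goes from -6.7 kcal/mol to -5.6 kcal/mol: a move of 1.1 kcal/mol. Over 177 counted pairs, made of 120 reactions of this class, the same change of level moves a barrier by 0.7 kcal/mol in the median and a pair's gap by 0.1 kcal/mol, sizes without sign; eight of ten gaps move by 0.8 kcal/mol or less; where the gap is called at B3LYP/def2-SVP, in 113 pairs, the order holds at B3LYP-D3(BJ)/def2-SVP in 107, turns in none and is too close to call in 6; the count takes in this pair too. With a further pair of the class in view, the estimate of the gap at B3LYP-D3(BJ)/def2-SVP is the gap at B3LYP/def2-SVP, to within 0.8 kcal/mol in eight cases of ten; against a gap's 0.1 kcal/mol, a barrier's own median move is 0.7 kcal/mol: twice as much or more; none of these numbers says how accurate either level is. Worked on this pair: a move of 1.1 kcal/mol, beyond the allowance of 0.8 kcal/mol; and the order stands: the lower barrier is the 3-furyl member's at B3LYP/def2-SVP and at B3LYP-D3(BJ)/def2-SVP.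

How often such an estimate holds was counted on some computed cases of the class; for further cases it may hold less often.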